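The reaction as drawn, with the groups on its reacting atoms, is `C[CH:1]([O:2]N)[CH2:6][NH:8]N>>C[CH:1]([NH:8]N)[CH2:6][O:2]N`. A class here gathers steps in which the same bonds change; in this step a carbon-nitrogen bond forms, a carbon-oxygen bond forms, a carbon-nitrogen bond breaks and a carbon-oxygen bond breaks; its fellow members are steps that start from one molecule, from two public data sets, recomputed here. The class takes in which changing bonds share an atom and leaves out all else in a structure; in size the members go up to 10 non-hydrogen atoms. The reactant is an open, uncharged chain of three carbons with a heteroatom group on each of two neighbouring carbons. C1, the central carbon, bears a methyl group, one hydrogen and O2, the oxygen of an aminooxy group that ends in an amino nitrogen. C1 is a stereocentre, drawn with no configuration. C6 is the methylene end of the chain, bonded to C1 and to N8. N8 carries one hydrogen and a terminal amino group, and is the inner nitrogen of a hydrazinyl group. C1-O2 breaks and C6-N8 breaks. C1-N8 forms and C6-O2 forms. At the saddle point the reacting atoms C1, O2, C6 and N8 form a ring of four atoms. The product `C[CH:1]([CH2:6][O:2]N)[NH:8]N` is an isomer of the reactant, new in those two bonds: C1 now bears the hydrazinyl group through N8, and C6 bears the aminooxy group through O2. Counted from the minimum at the reactant end of the path: electronic energies, gas phase, geometries from B3LYP-D3(BJ)/def2-SVP throughout. From M06-2X/def2-TZVP to ωB97M-V/def2-TZVP this step's barrier goes from 88.0 kcal/mol to 86.0 kcal/mol: by -2.0 kcal/mol. For that change the class's median is -2.1 kcal/mol over 107 steps computed alike; eight of ten lie between -3.6 kcal/mol and -0.8 kcal/mol; this step lies inside that span. Take the barrier at M06-2X/def2-TZVP of a next step computed alike and add the median of its class; the barrier at ωB97M-V/def2-TZVP should lie within 1.5 kcal/mol of that: the sum lay that near in eight of ten or more of the steps counted. This step's own barriers, 88.0 kcal/mol at M06-2X/def2-TZVP and 86.0 kcal/mol at ωB97M-V/def2-TZVP, differ by 2.0 kcal/mol; the sum with the median, 85.9 kcal/mol, is 0.1 kcal/mol off, within the allowance. This step is itself among the 107 steps counted.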